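Look at the two partners on the board and start with what sits on the atoms that will react. In `Clc1ccccc1[C:2]#[N+:1][O-:7]`, C2 carries a benzene ring with a chlorine on the ring carbon next to the point of attachment. C2 is triply bonded to N1, and N1 holds O7. In `CO[C:8]#[CH:6]`, C8 carries a methoxy group, and C6, at the other end of that triple bond, carries a hydrogen. Here is the whole step as drawn: `Clc1ccccc1[C:2]#[N+:1][O-:7].CO[C:8]#[CH:6]>>CO[c:8]1[c:2](-c2ccccc2Cl)[n:1][o:7][cH:6]1`. The step drawn here, read from left to right, is a 1,3-dipolar cycloaddition of a nitrile oxide to an alkyne.

Follow the labels. C2-C8 forms and O7-C6 forms. So the carbon with the chlorinated benzene ring ends up bonded to the carbon with the methoxy group, and O7 ends up bonded to the carbon with the hydrogen. Now walk around the product and you pass C2, C8, C6, O7 and N1, a five-membered ring. The methoxy group stays on C8, the benzene ring stays on C2, and C6 keeps its hydrogen. C2-N1 and C8-C6, triple bonds in the partners, are ring bonds in the product.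

That much you can read off the drawing. Two conventions come next, ahead of any number. Unless something else is named, barriers are counted from the complex of the two partners and given in electronic energy, in the gas phase, at B3LYP-D3(BJ)/def2-SVP. The charges are IAO charges and the bond orders are of Wiberg's kind, in the IAO basis.

Now walk along the path from the reactant end. Where does the transition state lie? The transition state is reached at 24% of the stretch of the path in which the bonds change. And how high is it? The calculation gives a 17.8 kcal/mol barrier in electronic energy above the complex of the two partners at B3LYP-D3(BJ)/def2-SVP in the gas phase. Right beside it stands a 20.6 kcal/mol barrier in electronic energy above the complex of the two partners at ωB97M-V/def2-TZVP//B3LYP-D3(BJ)/def2-SVP in the gas phase.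

Keep your eye on C2 and C8, and on O7 and C6, as you look at the next point. The point at 25% of the stretch of the path in which the bonds change has an electronic energy at B3LYP-D3(BJ)/def2-SVP in the gas phase of 17.8 kcal/mol above the complex of the two partners, with 2.20 Å for C2-C8 (bond order 0.28), 2.32 Å for O7-C6 (0.22). How far have the two forming bonds come at the transition state? At the transition state the two forming bonds stand, on average, at 20% of their change in bond order; under 40% counts as early and over 60% as late, so it is early; the per cent of the stretch measures something else, the place on the way. The path runs in one stage.

Now take C2-C8 and O7-C6 once more, and look at the two new bonds in the ring they close. The point at 98% of the stretch of the path in which the bonds change has an electronic energy at B3LYP-D3(BJ)/def2-SVP in the gas phase of 61.5 kcal/mol below the complex of the two partners, with 1.49 Å for C2-C8 (bond order 1.11), 1.47 Å for O7-C6 (1.03). The point at 98% of that stretch is not the path's end: its energy stands 13.0 kcal/mol above the minimum at the product end of the path. Across the whole step stands a -74.5 kcal/mol reaction energy in electronic energy between the minima at the two ends of the path at B3LYP-D3(BJ)/def2-SVP in the gas phase.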